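Note to self, read the groups off `C#[C:1][C:7](=O)O.N[CH:9]=[O:2]>>C#[C:1][CH:9](N)[O:2][C:7](=O)O` before anything else: C1 is the internal carbon of a terminal alkyne and carries the carboxyl carbon C7, which bears a carbonyl oxygen and a hydroxyl group, while C9 is the carbonyl carbon of the amide, with an amino group and a hydrogen on it, and O2 is its carbonyl oxygen. The steps of one class all share one pattern of changing bonds between the same elements; in this step a carbon-carbon bond forms, a carbon-oxygen bond forms, a carbon-carbon bond breaks and a carbon-oxygen double bond becomes a single bond; the members are steps that start from two molecules, taken from a public data set and computed anew. For the class it counts which bonds change and which of them share an atom, nothing else in the molecules; no member has more than 10 non-hydrogen atoms.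

The molecule on the left is propiolic acid: three carbons in a chain, the triple bond at one end and the acid at the other. The one on the right is formamide. Two bonds form and one breaks. C7-C1 breaks, which takes the carboxyl carbon off the alkyne. C1-C9 forms, joining the alkyne carbon to the amide carbon. C7-O2 forms, joining the carboxyl carbon to the amide oxygen. C9-O2 drops to a single bond. At the saddle point the reacting atoms C1, C7, O2 and C9 make a ring of four atoms. New in the product: C9 is now a saturated carbon bearing the ethynyl group, the amino group, a hydrogen and O2, and O2 bridges C9 and C7, which makes the product a monoester of carbonic acid.

On geometries from B3LYP-D3(BJ)/def2-SVP throughout: electronic energies in the gas phase, with barriers from the separated molecules. +0.9 kcal/mol: by so much this step's barrier moves from B3LYP-D3(BJ)/def2-SVP, 62.5 kcal/mol, to ωB97M-V/def2-TZVP, 63.4 kcal/mol. That move has a median of +3.8 kcal/mol in its class (73 steps computed alike) and runs from +2.1 kcal/mol to +5.8 kcal/mol in eight of ten: this step lies under the lower end of that span. What carries over to a next step computed alike is the barrier at B3LYP-D3(BJ)/def2-SVP plus the class's median, with an allowance of 2.0 kcal/mol, as an estimate of the barrier at ωB97M-V/def2-TZVP: in the class itself that held for eight of ten or more of the steps. Left as it stands, this step's 62.5 kcal/mol at B3LYP-D3(BJ)/def2-SVP lies 0.9 kcal/mol from its barrier at ωB97M-V/def2-TZVP; once the median is added the distance is 2.9 kcal/mol (the sum: 66.3 kcal/mol): outside the allowance; on this step the median added makes the miss larger, not smaller. This step is itself among the 73 steps counted.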